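`CC(C)(C(F)F)[c:2]1[n:8][s:5][c:6](=O)[o:7]1>>CC(C)(C(F)F)[C:2]#[N+:8][S-:5].O=[C:6]=[O:7]`

`CCC(=O)C(C)(C)[c:2]1[n:8][s:5][c:6](=O)[o:7]1>>CCC(=O)C(C)(C)[C:2]#[N+:8][S-:5].O=[C:6]=[O:7]`

Each of the two reactions drawn here, read from left to right, is a loss of carbon dioxide from a 1,3,4-oxathiazol-2-one to a nitrile sulfide.

What stays the same in the difluoromethyl member and the propanoyl member is the five-membered ring and the way it comes apart. Going round the ring, the atoms are C2, N8, S5, C6 and O7, and O7 closes back onto C2. C6 is a carbonyl carbon, with its own oxygen outside the ring. Two ring bonds break, C2-O7 and S5-C6, and no new bond forms between separate atoms. C6 leaves with O7 and its carbonyl oxygen as carbon dioxide, where C6-O7 is drawn as a double bond. C2, N8 and S5 stay in the other product, the nitrile sulfide, with C2-N8 drawn as a triple bond, a positive charge on N8 and a negative charge on S5. In both members C2 carries a quaternary carbon with two methyl groups, and none of its bonds is among those that break. The one change is the remaining group on that carbon: a difluoromethyl group in the difluoromethyl member, and in the propanoyl member a propanoyl group, attached through its carbonyl carbon. This group sits one atom away from C2, the ring atom whose bond to O7 breaks.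

The barriers are given in electronic energy, in the gas phase; the energies at both levels rest on the geometries optimised at B3LYP-D3(BJ)/def2-SVP; the zero of both barriers is the reactant at its lowest located minimum; a gap is called only where it is larger than 1.0 kcal/mol. At B3LYP-D3(BJ)/def2-SVP the calculation gives 32.9 kcal/mol for the difluoromethyl member and 31.9 kcal/mol for the propanoyl member; the gap, 1.0 kcal/mol, is too close to call. The difluoromethyl member's barrier stands at 32.1 kcal/mol and the propanoyl member's at 31.0 kcal/mol at B3LYP-D3(BJ)/def2-TZVP, a gap of 1.1 kcal/mol with the propanoyl member as the lower. The difluoromethyl member's barrier moves by -0.8 kcal/mol from B3LYP-D3(BJ)/def2-SVP to B3LYP-D3(BJ)/def2-TZVP, the propanoyl member's by -0.9 kcal/mol; taken as the propanoyl member's barrier less the difluoromethyl member's, the gap is -1.0 kcal/mol at B3LYP-D3(BJ)/def2-SVP and -1.1 kcal/mol at B3LYP-D3(BJ)/def2-TZVP, a move of 0.1 kcal/mol. With 189 pairs of 157 reactions of this class counted, the sizes of the moves have these medians: 0.6 kcal/mol for a barrier, 0.2 kcal/mol for a gap; for eight of ten gaps the move is 0.4 kcal/mol or less; taken over the 73 pairs whose gap is called at B3LYP-D3(BJ)/def2-SVP: the same order at B3LYP-D3(BJ)/def2-TZVP in 72, the other order in none, too close to call in 1; this pair is among those counted. If a further pair of this class is in question, take the gap at B3LYP-D3(BJ)/def2-SVP as the estimate of the gap at B3LYP-D3(BJ)/def2-TZVP, usually to within 0.4 kcal/mol; a single barrier is another matter: its median move, 0.6 kcal/mol, is at least twice the gap's, 0.2 kcal/mol; what is counted is what the change of level does to a pair's gap, not the error of either level. This pair's gap moves by 0.1 kcal/mol, within the allowance of 0.4 kcal/mol; and an order that cannot be called at B3LYP-D3(BJ)/def2-SVP is called at B3LYP-D3(BJ)/def2-TZVP: the lower barrier is the propanoyl member's.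

How often such an estimate holds was counted on some computed cases of the class; for further cases it may hold less often.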